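In `O=[C:6]=[CH:8]F.CO[C:3](OC)=[CH2:1]>>CO[C:3]1(OC)[C@@H:8](F)[C:6](=O)[CH2:1]1`, a fluorine and a hydrogen sit on C8 of the ketene, right next to C6, which carries the oxygen, while two methoxy groups sit on C3 of the alkene, next to the methylene end C1.

As drawn, from left to right, this step is a [2+2] cycloaddition of a ketene with an alkene to a cyclobutanone.

The left side is two separate molecules. The ketene is a short chain of oxygen, C6 and C8, with C6 doubly bonded to both of its neighbours. The alkene has its double bond between C1 and C3. The right side is one molecule, the cyclobutanone, and its ring holds four carbons. Two bonds are new on that side. C8-C3 forms, joining the carbon with the fluorine to the carbon with the two methoxy groups. C6-C1 forms, joining the ketene's central carbon to the methylene end. What is gone on the product side is two double bonds: C8-C6 drops to a single bond, and C1-C3 drops to a single bond. C3 now has four single bonds, two to oxygen and two to carbon. C6 is now the ketone carbon, with C8 and C1 as its carbon neighbours. C8 is drawn with a defined configuration, and it is the one stereocentre in the drawing.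

Both levels are run on one set of geometries, from B3LYP-D3(BJ)/def2-SVP; the energies are electronic, in the gas phase; a reaction energy is the difference between the separate, relaxed molecules of the two sides.

From B3LYP-D3(BJ)/def2-SVP to B3LYP-D3(BJ)/def2-TZVP this step's reaction energy goes from -38.0 kcal/mol to -31.9 kcal/mol: the reaction energy shifts by +6.1 kcal/mol.

In this class, with 85 steps counted, the shift has a median of +6.3 kcal/mol, eight of ten from +5.6 kcal/mol to +7.1 kcal/mol; among those counted, this step lies inside that span.

On a further step of the class, add 6.3 kcal/mol to its reaction energy at B3LYP-D3(BJ)/def2-SVP to estimate the one at B3LYP-D3(BJ)/def2-TZVP, usually to within 0.8 kcal/mol, as far as that span reaches from the median; the margin is on the shift between the two levels alone, not on how accurate either level is.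

Worked on this step, -38.0 kcal/mol plus 6.3 kcal/mol makes -31.7 kcal/mol, where B3LYP-D3(BJ)/def2-TZVP gives -31.9 kcal/mol; 0.2 kcal/mol apart, inside the margin.

How often such an estimate holds was counted on some computed cases of the class; for further cases it may hold less often.

With the geometries unchanged, a better level, ωB97M-V/def2-TZVP, gives this step a reaction energy of -39.7 kcal/mol.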